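When this three-membered ring closes, how long is its new bond at the transition state?

The step runs as `CCC(=O)C1CC[C:5](=[O+:1][O-:3])CC1>>CCC(=O)C1CC[C:5]2(CC1)[O:1][O:3]2`. As drawn, from left to right, this step is a closure of a carbonyl oxide to a dioxirane.

Which bonds have to change? On the left, C5 carries a double bond to O1. O1 bears a formal positive charge and is bonded to O3, which bears a formal negative charge. On the right, O3 is bonded to C5 as well, so C5, O1 and O3 make up a three-membered ring and both formal charges are gone. C5-O3 forms. C5-O1 drops to a single bond. The two oxygen atoms stay bonded to each other in the drawing.

What sits around the reacting atoms? C5 belongs to a six-membered carbon ring and has a methylene group of that ring on each side. It bears no hydrogen. The ring carbon opposite C5 carries a propanoyl group, whose carbonyl is drawn alike on both sides. In the product, C5 is the one atom shared by the two rings.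

How far apart are the two atoms of the new bond at the saddle point? The optimised structure has C5-O3 measuring 2.04 Å at the transition state. The closed ring has C5-O3 measuring 1.39 Å at the product end of the path.

How much bonding does that distance carry, and what has become of the old double bond? Two terms need fixing here: the bond orders are of Wiberg's kind, in the IAO basis and the charges are IAO charges. The saddle point shows C5-O3 with a bond order of 0.33 at the transition state, beside C5-O1 with a bond order of 1.36. C5-O3 has made 5% of its change in bond order.

What charge do the two atoms of the new bond carry on the way there? The carbon end has a charge of 0.30 e on C5 at the reactant end of the path and a charge of 0.43 e on C5 at the transition state. The oxygen end has a charge of -0.47 e on O3 at the reactant end of the path and a charge of -0.46 e on O3 at the transition state.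

Where between reactant and product does this point stand, and does anything interrupt the path? This is an early transition state, and the path runs in one stage.

How high is the climb to it? Unless the sentence names something else, read every energy as electronic energy at B3LYP-D3(BJ)/def2-SVP in the gas phase and every barrier as measured from the minimum at the reactant end of the path. The calculation gives a barrier of 23.2 kcal/mol in electronic energy above the minimum at the reactant end of the path at B3LYP-D3(BJ)/def2-SVP in the gas phase.

Where does the step end? The closure comes out with a -18.2 kcal/mol reaction energy in electronic energy between the minima at the two ends of the path at B3LYP-D3(BJ)/def2-SVP in the gas phase.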